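`CO[C:6](=O)[C@:5]1(C)[CH:3]=[CH:8][CH:2]=[C:1]1C`

The bonds to make and break are C6-C3 and C6-C5, and you can read both off this reaction: `CO[C:6](=O)[C@:5]1(C)[CH:3]=[CH:8][CH:2]=[C:1]1C>>CO[C:6](=O)[C@H:3]1[C:5](C)=[C:1](C)[CH:2]=[CH:8]1`. What is C6? It is the carbonyl carbon of the ester group. C6-C5 breaks, C6-C3 forms, and the ester group ends up on the ring carbon C3, next door to where it started. What happens in the ring? C5-C1 and C8-C2 rise to double bonds, and C3-C8 and C2-C1 drop to single bonds.

Now look at what we vary. In this reaction the group on C1 is methyl. The second reaction starts from `CO[C:6](=O)[C@:5]1(C)[CH:3]=[CH:8][CH:2]=[C:1]1OC`, with a methoxy group on C1 and nothing else changed. Where does that group stand? C1 is bonded to C5, which puts the varied group next to an atom that loses a bond. You now have two open questions. How high is the barrier in each member? And how do the two bonds to C6 compare between methyl and methoxy at the transition state?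

Energies come in here: the level is ωB97M-V/def2-TZVP//B3LYP-D3(BJ)/def2-SVP in the gas phase, the energies are given in electronic energy and a barrier is counted from the reactant at its lowest located minimum, unless something else is named. What does the change on C1 do? Going from the methoxy member to the methyl member lowers the barrier in electronic energy above the reactant at its lowest located minimum at ωB97M-V/def2-TZVP//B3LYP-D3(BJ)/def2-SVP in the gas phase by 1.2 kcal/mol, from 33.0 kcal/mol to 31.8 kcal/mol.

On to the transition states, and one convention for them: the charges are IAO charges and the bond orders are of Wiberg's kind, in the IAO basis, at B3LYP-D3(BJ)/def2-SVP. Start with C6-C5, the bond on the neighbour of C1, and with the charges on the migrating carbon and its new partner. In the calculation, the two members are about the same in the C6-C5 distance, the charge on C6 and the charge on C3, all at the transition state. And C6-C3, on the other side of C5? C6-C3 at the transition state of the methyl member, 1.84 Å, is longer than that bond at the transition state of the methoxy member, 1.80 Å.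

How do the two bonds stand within each member? Take methoxy: C6-C3 at the transition state of the methoxy member, 1.80 Å, and C6-C5, 1.83 Å, are about the same, and C6-C3 and C6-C5 are about equally far along at the transition state of the methoxy member. Take methyl: C6-C3 at the transition state of the methyl member, 1.84 Å, and C6-C5, 1.86 Å, are about the same, and C6-C5 and C6-C3 are about equally far along at the transition state of the methyl member.

What charge sits on C5, the atom giving up the ester group? The optimised structures have C5 with a charge of 0.00 e at the transition state of the methyl member and C5 with a charge of -0.02 e at the transition state of the methoxy member. Where on the path does the saddle point lie? The transition state is central in both members.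

Where does the step end? The reaction energy in electronic energy between the reactant and the product, each at its lowest located minimum at ωB97M-V/def2-TZVP//B3LYP-D3(BJ)/def2-SVP in the gas phase for the methoxy member, 0.9 kcal/mol, is higher than that for the methyl member, -2.0 kcal/mol.

Now look at the barriers once more, from the geometry calculations: the barrier in electronic energy above the reactant at its lowest located minimum at B3LYP-D3(BJ)/def2-SVP in the gas phase for the methoxy member, 30.3 kcal/mol, and that for the methyl member, 29.7 kcal/mol, are about the same.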